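Start with the groups, as you can read them off the reaction as drawn: `C[C:2]1=[CH:7][C@H:5](Br)[O:1]1>>C[C:2](/[CH:7]=[CH:5]/Br)=[O:1]`. A methyl group sits on C2, and C2 also carries the ring oxygen O1. Next door, C7 bears one hydrogen. C5 bears a bromine and a hydrogen, and it is bonded to O1 as well. As drawn, from left to right, this step is a four-electron ring opening of a 2H-oxete.

So what do you have on the left? A four-membered ring of one oxygen and three carbons. Walk round it: O1 is joined to C2, C2 to C7 by a double bond, C7 to C5, and C5 to O1, and each of the other three links is a single bond. C5 carries four different neighbours, which makes it a stereocentre, and the drawing gives it one defined configuration.

Which bonds must change to reach the right-hand side? One bond breaks, and that is O1-C5. O1-C2 rises to a double bond. C7-C5 rises to a double bond. C2-C7 drops to a single bond. And what stays untouched? The carbon-bromine bond and the bond from C2 to the methyl carbon.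

What is new on the right? An open chain, with a carbonyl group at C2 and a carbon-carbon double bond between C7 and C5. C5 now bears its bromine and one hydrogen on a double-bonded carbon, and the drawing places the bromine and C2 on opposite sides of that double bond. Reactant and product are isomers: one molecule on each side, made of the same atoms.

B3LYP-D3(BJ)/def2-SVP, gas phase, for energies, geometries and harmonic frequencies alike; in this class one molecule passes through the saddle point, and both barriers count from the reactant at its lowest located minimum. The energy that vibrations keep at absolute zero, the zero-point energy, differs between starting point and saddle point: that difference is added. In electronic energy 20.4 kcal/mol, with zero-point energy 18.9 kcal/mol: this reaction's correction comes to -1.5 kcal/mol. Over 212 counted reactions of the class: a median of -1.8 kcal/mol, -2.0 kcal/mol to -1.3 kcal/mol for four in five. What to try on a further reaction of the class: take off 1.8 kcal/mol, allow a margin of 0.5 kcal/mol; at least four cases in five stayed inside that. Here: 18.6 kcal/mol with the median correction, 18.9 kcal/mol by the calculation: 0.3 kcal/mol apart, inside the margin.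

How often such an estimate holds was counted on some computed cases of the class; for further cases it may hold less often.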